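How far does the barrier of this ring opening depend on the kind of calculation behind it, and what do I allow for on the next step of its class?

Look at what sits on the reacting atoms in `C[C@@:8]1(c2cccc(F)c2)[CH:5]=[CH:2][O:3]1>>C/[C:8](c1cccc(F)c1)=[CH:5]/[CH:2]=[O:3]`: C8 carries a methyl group and a phenyl ring with a fluorine meta to the point of attachment, while C5 and C2 carry one hydrogen each. The step drawn here, read from left to right, is a four-electron ring opening of a 2H-oxete.

Now take the reactant as drawn. Its ring has four members, running O3, C2, C5, C8 and back to O3. C8 is the saturated corner of that ring: its four neighbours are the methyl carbon, the aryl carbon, C5 and O3, all different, and it is a stereocentre drawn in one configuration. C2 and C5 share the ring's double bond, and O3 is joined to C2 and to C8 by single bonds.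

Four bonds change. O3-C8 breaks, and the ring opens. The other three changes are changes of order between atoms that are already joined: O3-C2 rises to a double bond, C5-C8 rises to a double bond, and C2-C5 drops to a single bond. The methyl group, the aryl ring and its fluorine are carried along as drawn.

The product, `C/[C:8](=[CH:5]/[CH:2]=[O:3])c1cccc(F)c1`, is an open chain with an aldehyde at one end. C2 now bears a carbonyl oxygen, O3, beside its hydrogen. C8 is an alkene carbon bearing the methyl group and the aryl ring, and the new double bond to C5 is drawn with the methyl group trans to C2.

Electronic energies in the gas phase, barriers from the reactant at its lowest located minimum; both levels on geometries from B3LYP-D3(BJ)/def2-SVP. From M06-2X/def2-TZVP to ωB97M-V/def2-TZVP this step's barrier goes from 29.3 kcal/mol to 26.5 kcal/mol: by -2.8 kcal/mol. Its class, 206 steps computed alike, has a median of -2.7 kcal/mol for that change, with eight of ten from -3.1 kcal/mol to -2.3 kcal/mol: this step lies inside that span. The barrier at M06-2X/def2-TZVP with the class's median added came within 0.4 kcal/mol of the barrier at ωB97M-V/def2-TZVP in eight of ten or more of these steps: allow for as much on a next step of the class. For this step the sum is 26.6 kcal/mol and the barrier at ωB97M-V/def2-TZVP 26.5 kcal/mol: 0.1 kcal/mol apart, within the allowance.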